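`C/[N:9]=[CH:6]/[C:2](OC(F)(F)F)=[N+:4]=[N-:7]`

A methyl group sits on N9, a trifluoromethoxy group sits on C2, and C2 is also the carbon of a diazo unit whose end atom is N7. The reaction as drawn is `C/[N:9]=[CH:6]/[C:2](OC(F)(F)F)=[N+:4]=[N-:7]>>C[n:9]1[cH:6][c:2](OC(F)(F)F)[n:4][n:7]1`.

Walk along the open chain from the methyl end. N9 carries a double bond to C6. C6 is a carbon with one hydrogen, and its other neighbour is C2. C2 holds the trifluoromethoxy group through its oxygen and is double-bonded to N4, which has the formal plus charge. N4 is double-bonded to the end nitrogen N7, which has the formal minus charge. So one molecule holds an imine and a diazo group, joined by the single bond C6-C2, and the two nitrogens N9 and N7 stand at the two ends of that stretch.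

Now the product side. N7 and N9 are bonded, and that new bond closes a ring of five atoms: N9, C6, C2, N4 and N7. The methyl group stays on N9, the hydrogen stays on C6, and the trifluoromethoxy group stays on C2. The formal charges on N4 and N7 are gone from the drawn product. With the double bonds written out in the ring, C6-C2 is a double bond and N9-C6 a single one.

How high is the barrier to this ring closure?

Energies are electronic, at B3LYP-D3(BJ)/def2-SVP; the barrier is counted from the minimum at the reactant end of the path; each number in a solvent rests on single points at the gas-phase geometries and is set against the gas phase; 0.5 kcal/mol or less counts as about the same.

For the closure of the open chain to the ring, the calculation finds a barrier of 5.7 kcal/mol in the gas phase.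

Acetonitrile lowers the barrier by 0.1 kcal/mol in the conductor-like model and lowers it by 0.7 kcal/mol in SMD: the first counts as about the same as in the gas phase.

Toluene leaves the barrier unchanged to the tenth of a kcal/mol in the conductor-like model and lowers it by 0.6 kcal/mol in SMD: the first counts as about the same as in the gas phase.

Acetonitrile and toluene leave the barrier about where the other does, 0.1 kcal/mol apart, both in the conductor-like model.

Charges are IAO charges.

The labelled atoms are the ring atoms of the product as drawn, N9, C6, C2, N4 and N7, and at them N9-N7 forms, N9-C6 and C2-N4 drop to single bonds, C6-C2 rises to a double bond, and N4-N7 drops in bond order.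

Signs aside, the labelled atoms bear 0.13 e less charge at the transition state than at the reactant end of the path.

In every 100 steps computed alike whose labelled atoms bear over 0.10 e less charge, signs aside, at the transition state, acetonitrile in the conductor-like model lowers the barrier in 31, raises it in 32 and leaves it about the same in 37: this step belongs to the 37 with about the same barrier; in SMD acetonitrile lowers this step's barrier.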